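What sits on the reacting atoms, and what can be known before any energy is named? The reaction as drawn is `CC(C)C[C:2]1=[CH:6][CH:5]=[CH:3][C@@H:8]1[SiH3:9]>>CC(C)C[C@@:2]1([SiH3:9])[CH:6]=[CH:5][CH:3]=[CH:8]1`. In the five-membered ring of the reactant, C2 bears the isobutyl group, and C8, its ring neighbour, bears the silyl group and one hydrogen. On the product side, C2 holds both the isobutyl group and the silyl group, while C8 keeps its hydrogen alone. So Si9-C8 breaks and Si9-C2 forms. In the same step, C2-C6 and C5-C3 each drop to a single bond, and C8-C3 and C6-C5 each rise to a double bond. The step drawn here, read from left to right, is a [1,5]-sigmatropic shift of a silyl group around a cyclopentadiene ring.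

What has to be known next? How high is the saddle point between the two minima, where does the product lie against the reactant, and how far do those numbers depend on the level?

The saddle point and the minima on both sides were optimised at B3LYP-D3(BJ)/def2-SVP, and each other level that comes up is a single point on those structures. Unless something else is named, barriers are counted from the reactant at its lowest located minimum and given in electronic energy, in the gas phase, at B3LYP-D3(BJ)/def2-SVP. The step then has a 15.3 kcal/mol barrier in electronic energy above the reactant at its lowest located minimum at B3LYP-D3(BJ)/def2-SVP in the gas phase. For the product side, the calculation gives a reaction energy of 4.0 kcal/mol in electronic energy between the reactant and the product, each at its lowest located minimum at B3LYP-D3(BJ)/def2-SVP in the gas phase.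

What does the barrier come to when only the basis set changes? That change yields a 15.3 kcal/mol barrier in electronic energy above the reactant at its lowest located minimum at B3LYP-D3(BJ)/def2-TZVP//B3LYP-D3(BJ)/def2-SVP in the gas phase. Alongside it stands a reaction energy of 4.4 kcal/mol in electronic energy between the reactant and the product, each at its lowest located minimum at B3LYP-D3(BJ)/def2-TZVP//B3LYP-D3(BJ)/def2-SVP in the gas phase. In electronic energy in the gas phase, the change from B3LYP-D3(BJ)/def2-SVP to B3LYP-D3(BJ)/def2-TZVP//B3LYP-D3(BJ)/def2-SVP moves the barrier, counted from the reactant at its lowest located minimum, by 0.0 kcal/mol: the two values count as about the same.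

What happens when the basis set stays as it was at the start and another functional takes over? The computed step has a 12.7 kcal/mol barrier in electronic energy above the reactant at its lowest located minimum at PBE0-D3(BJ)/def2-SVP//B3LYP-D3(BJ)/def2-SVP in the gas phase. Its product side shows a reaction energy of 3.8 kcal/mol in electronic energy between the reactant and the product, each at its lowest located minimum at PBE0-D3(BJ)/def2-SVP//B3LYP-D3(BJ)/def2-SVP in the gas phase. In electronic energy in the gas phase, the change from B3LYP-D3(BJ)/def2-SVP to PBE0-D3(BJ)/def2-SVP//B3LYP-D3(BJ)/def2-SVP lowers the barrier, counted from the reactant at its lowest located minimum, by 2.6 kcal/mol.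

And a third functional on that basis set? Here the step comes out with a 15.1 kcal/mol barrier in electronic energy above the reactant at its lowest located minimum at ωB97X-D/def2-SVP//B3LYP-D3(BJ)/def2-SVP in the gas phase. Beside it the calculation places a reaction energy of 4.0 kcal/mol in electronic energy between the reactant and the product, each at its lowest located minimum at ωB97X-D/def2-SVP//B3LYP-D3(BJ)/def2-SVP in the gas phase. In electronic energy in the gas phase, the change from B3LYP-D3(BJ)/def2-SVP to ωB97X-D/def2-SVP//B3LYP-D3(BJ)/def2-SVP moves the barrier, counted from the reactant at its lowest located minimum, by 0.2 kcal/mol: the two values count as about the same.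

One level remains, with a fourth functional and the basis set of the second level. What does it give? The saddle point now stands at a 12.7 kcal/mol barrier in electronic energy above the reactant at its lowest located minimum at M06-2X/def2-TZVP//B3LYP-D3(BJ)/def2-SVP in the gas phase. The two minima are separated by a reaction energy of 3.5 kcal/mol in electronic energy between the reactant and the product, each at its lowest located minimum at M06-2X/def2-TZVP//B3LYP-D3(BJ)/def2-SVP in the gas phase. In electronic energy in the gas phase, the change from B3LYP-D3(BJ)/def2-SVP to M06-2X/def2-TZVP//B3LYP-D3(BJ)/def2-SVP lowers the barrier, counted from the reactant at its lowest located minimum, by 2.6 kcal/mol.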